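`CO[C:5](=[O:1])[CH-:8][N+:9]#[C:2]c1ccc(F)cc1>>CO[c:5]1[o:1][c:2](-c2ccc(F)cc2)[n:9][cH:8]1`

`COC[C:2]#[N+:9][CH-:8][C:5](OC)=[O:1]>>COC[c:2]1[n:9][cH:8][c:5](OC)[o:1]1`

The two reactions drawn here belong to one class: read from left to right, each is a ring closure of a C-acyl nitrile ylide to an oxazole.

What stays the same in both reactions is the reacting chain: a methyl ester with its carbon C5 and carbonyl oxygen O1, then the ylide carbon C8, which carries one hydrogen and a formal minus charge, then N9, which carries a formal plus charge and is triple-bonded to C2. The 4-fluorophenyl member and the methoxymethyl member share one set of bond changes. O1 bonds to C2, and C2-O1 is the one new bond. No bond breaks as drawn. C5-O1 drops to a single bond, C8-C5 rises to a double bond, and C2-N9 goes from a triple to a double bond. The drawn product has no formal charges. The new ring has five atoms: one oxygen, one nitrogen and three carbons. The one group that is changed sits directly on C2, an atom that gains a bond. In the 4-fluorophenyl member it is a benzene ring with fluorine opposite the point of attachment; in the methoxymethyl member it is a methylene carbon bearing a methoxy group. Each product is an oxazole with a methoxy group on C5, a hydrogen on C8 and the changed group still on C2.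

No structure is optimised anew for the other kind of energy: geometries and harmonic frequencies are those of B3LYP-D3(BJ)/def2-SVP; the numbers compared are barriers at B3LYP-D3(BJ)/def2-SVP in the gas phase; which barrier is the lower is said only for gaps over 1.0 kcal/mol; the two barriers have the same kind of zero: the reactant at its lowest located minimum; for the free energies every molecule counts as an ideal gas at 1 atm and 298.15 K. In electronic energy, the 4-fluorophenyl member has a barrier of 7.1 kcal/mol and the methoxymethyl member one of 9.3 kcal/mol; the 4-fluorophenyl member's is the lower by 2.2 kcal/mol. For the 4-fluorophenyl member the barrier in free energy is 7.9 kcal/mol, for the methoxymethyl member it is 9.2 kcal/mol, a gap of 1.3 kcal/mol with the 4-fluorophenyl member as the lower. With the change of the kind of energy the 4-fluorophenyl member's barrier moves by +0.8 kcal/mol and the methoxymethyl member's by -0.1 kcal/mol: the gap (the methoxymethyl member's barrier less the 4-fluorophenyl member's) goes from +2.2 kcal/mol to +1.3 kcal/mol and so moves by 0.9 kcal/mol. Across 39 counted pairs of 40 reactions in this class, a gap moves by 0.4 kcal/mol in the median where a barrier moves by 0.8 kcal/mol (sizes alone), and by 0.9 kcal/mol or less in eight pairs of ten; of the 22 pairs whose gap is called in electronic energy, the order in free energy is the same in 16, the reverse in none and too close to call in 6; the count takes in this pair too. Should a further pair of this class come up, the gap in free energy is estimated as the gap in electronic energy, plus or minus 0.9 kcal/mol in eight cases of ten; a single barrier is another matter: its median move, 0.8 kcal/mol, is at least twice the gap's, 0.4 kcal/mol; the 0.9 kcal/mol comes from the spread of the gaps' moves and says nothing of the error of the harmonic treatment. With 0.9 kcal/mol, the move of this pair's gap lies within the allowance of 0.9 kcal/mol; the pair's order holds: the 4-fluorophenyl member has the lower barrier in electronic energy and in free energy.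

How often such an estimate holds was counted on some computed cases of the class; for further cases it may hold less often.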